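We start at the whiteboard with what the forecaster had in view and what it lacked: it saw the structures, the bonds marked to change, the level, the medium and the question, and it saw no number of the calculation. Let us put that same drawing in front of us: `O=[N+]([O-])c1cccc([C:2]2=[CH:8][C@H:3]3O[C@@H:5]2[CH:6]=[CH:4]3)c1>>O=[N+]([O-])c1cccc(-[c:2]2[cH:8][cH:3]o[cH:5]2)c1.[CH:4]#[CH:6]`. As drawn, from left to right, this step is a retro-Diels-Alder loss of an alkyne from a 7-oxanorbornadiene to a furan.

Let us read the drawing slowly. C3 and C5 are bridgeheads, joined to each other through the ring oxygen. C2 carries the nitrophenyl group and a double bond to C8, and C2 is bonded to C5, while C8 is bonded to C3. C4 and C6 make up the other bridge, double-bonded to each other. C3-C4 and C5-C6 break, and what we are left with on the right of the board is `O=[N+]([O-])c1cccc(-c2ccoc2)c1` beside `C#C`.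

Now we follow the forecaster's thinking. The forecaster pictured C3-C4 and C5-C6 breaking in one concerted motion. It reasoned that two strong carbon-carbon single bonds must be stretched far before the growing furan and the new triple bond pay anything back. It thought the alkyne a poor partner for the reverse addition, and it reasoned that this should keep the barrier up. The forecaster reasoned that the nitrophenyl group on C2 could stabilise a small amount of radical or polar character at C5 as C5-C6 loosens, but this is probably mistaken: C2 would be the middle carbon of the resulting allyl unit, and the group is better placed to stabilise such character at C3. The forecaster expected C5-C6 to be somewhat longer than C3-C4 at the transition state. Both bonds should stand well past a normal single bond and well short of separation. The forecaster concluded that stretched bonds and a partly developed furan should place the transition state in the centre of the path.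

We turn to the calculation, and we take the geometry before anything else. The starting structure has C3-C4 measuring 1.55 Å at the reactant end of the path and C5-C6 measuring 1.55 Å. What do we find at the saddle point? The optimised structure there has a single imaginary frequency of 557i cm-1, and it has C3-C4 measuring 2.23 Å at the transition state. The forecast of 2.12 Å for C3-C4 came out 0.11 Å too short, which counts as a hit. The partner bond shows C5-C6 measuring 2.09 Å. The forecast of 2.20 Å for C5-C6 came out 0.11 Å too long, which counts as a hit. Setting the two side by side on the board, C3-C4 at the transition state, 2.23 Å, is longer than C5-C6, 2.09 Å. The forecast that C5-C6 would be the longer of the two does not hold.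

What does the motion across the saddle look like? Of the stretching of the two breaking bonds in the imaginary mode, C3-C4 makes up 44%.

Next we ask about the bonding at that same point. Charges are IAO charges and bond orders are Wiberg bond orders in the IAO basis, at B3LYP-D3(BJ)/def2-SVP. For the two breaking bonds we write down C3-C4 with a bond order of 0.36 at the transition state and C5-C6 with a bond order of 0.42. Within the ring that stays, we read C3-C8 with a bond order of 1.34, C2-C5 with a bond order of 1.25 and C8-C2 with a bond order of 1.47. The departing pair of carbons has C6-C4 with a bond order of 2.49.

Those departing carbons also carry charges worth a glance. One of them has C6 with a charge of -0.16 e at the reactant end of the path and then C6 with a charge of -0.21 e at the transition state. Its neighbour in the departing pair shows C4 with a charge of -0.15 e at the reactant end of the path and then C4 with a charge of -0.22 e at the transition state.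

How far have the breaking bonds come at the saddle? C3-C4 has covered 63% of the way to its product bond order, and C5-C6 has covered 57% of the way to its product bond order. On average the two breaking bonds stand at 60% of their change in bond order, and the calculation has a synchronicity of 0.95 at the transition state. The path has a single stage. As for the place of the saddle point along that path, the blind forecast that the transition state would be central holds: the saddle point is central.

Only now do we come to the energy. Energies are given in free energy (harmonic, 1 atm) at ωB97M-V/def2-TZVP//B3LYP-D3(BJ)/def2-SVP in the gas phase, unless something else is named, and a barrier is counted from the minimum at the reactant end of the path. Across the whole step, from `O=[N+]([O-])c1cccc(C2=C[C@@H]3C=C[C@H]2O3)c1` to the two products, we note a reaction energy in free energy (harmonic, 1 atm) between the minima at the two ends of the path at ωB97M-V/def2-TZVP//B3LYP-D3(BJ)/def2-SVP in the gas phase that comes to 5.7 kcal/mol. For the climb itself the calculation arrives at a barrier of 37.7 kcal/mol in free energy (harmonic, 1 atm) above the minimum at the reactant end of the path at ωB97M-V/def2-TZVP//B3LYP-D3(BJ)/def2-SVP in the gas phase. The blind forecast of 33.0 kcal/mol for the barrier in free energy (harmonic, 1 atm) above the minimum at the reactant end of the path at ωB97M-V/def2-TZVP//B3LYP-D3(BJ)/def2-SVP in the gas phase came out 4.7 kcal/mol too low.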